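`CC(C)Oc1ccc[c:5]([N+:4]#[C-:8])c1`

As drawn, the reacting atoms stand on a substituted benzene ring, with the isocyano group on ring carbon C5: `CC(C)Oc1ccc[c:5]([N+:4]#[C-:8])c1>>CC(C)Oc1ccc[c:5]([C:8]#[N:4])c1`. As drawn, from left to right, this step is a rearrangement of an isocyanide to a nitrile.

The reactant has a six-membered benzene ring with two substituents, and one ring carbon bearing hydrogen stands between the two ring carbons that carry them. One substituent is an isopropoxy group, joined to the ring through its oxygen; the central carbon of this group bears two methyl groups and a hydrogen. The other substituent is the isocyano group, and its nitrogen, N4, is the atom bonded to the ring, at C5. N4 carries a formal positive charge. C8 is the terminal atom of the group, carries a formal negative charge and has N4 as its one neighbour, joined to it by a triple bond. Both ring neighbours of C5 bear a hydrogen, so neither position next to the reacting ring carbon holds a substituent. One of these neighbours is the carbon between the two substituents; the other is bonded to a further ring carbon bearing hydrogen.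

Two bonds change, one forming and one breaking, and both end at C5. C5-N4 breaks, and C5-C8 forms as a new carbon-carbon bond to the ring. In the product, C5 bears C8, N4 is the terminal atom, and neither atom carries a formal charge. The triple bond between C8 and N4 stands on both sides of the reaction, and the isopropoxy group and the remaining ring atoms are drawn alike on both sides.

Barriers from the reactant at its lowest located minimum, in electronic energy, in the gas phase, on geometries optimised at B3LYP-D3(BJ)/def2-SVP. This step's barrier reads 41.9 kcal/mol at B3LYP/def2-SVP and 42.1 kcal/mol at B3LYP-D3(BJ)/def2-SVP, a move by +0.2 kcal/mol. That move has a median of +0.2 kcal/mol in its class (192 steps computed alike) and runs from -0.1 kcal/mol to +0.4 kcal/mol in eight of ten: this step lies inside that span. A small median move, +0.2 kcal/mol: on a next step of this class computed alike allow for 0.3 kcal/mol around the barrier at B3LYP/def2-SVP with the median added: so near the sum came to the barrier at B3LYP-D3(BJ)/def2-SVP in eight of ten or more of these steps. Held against this step: the sum, 42.1 kcal/mol, lies 0.0 kcal/mol from the barrier at B3LYP-D3(BJ)/def2-SVP, 42.1 kcal/mol: inside the allowance.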